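`[BH3-:4][NH3+:9].C[C@@H](c1cccc(C#N)c1)[CH:1]=[O:3]`

The bonds H9-O3, H4-C1, H9-N9 and B4-H4 are the ones to be made and broken in `[BH3-:4][NH3+:9].C[C@@H](c1cccc(C#N)c1)[CH:1]=[O:3]>>[BH2:4][NH2:9].C[C@@H](c1cccc(C#N)c1)[CH2:1][OH:3]`. As drawn, from left to right, this step is a transfer of two hydrogens from an amine borane to a carbonyl group. Of those four, H9-O3 and H4-C1 are the new bonds, while H9-N9 and B4-H4 are lost. In the same step C1-O3 drops to a single bond. H4 starts on boron and ends on carbon, and H9 starts on nitrogen and ends on oxygen, each hydrogen passing from one molecule to the other.

The amine borane is `[BH3-:4][NH3+:9]`. B4 bears three hydrogens, H4 among them, and a formal negative charge. N9 bears three hydrogens, H9 among them, and a formal positive charge. These two atoms are joined directly, and neither carries any other group.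

The carbonyl partner, `C[C@H]([CH:1]=[O:3])c1cccc(C#N)c1`, is an aldehyde. Its carbon C1 bears one hydrogen, O3 and a further carbon, the stereocentre, which carries a methyl group, a hydrogen and a benzene ring. That six-membered ring has a cyano group in the meta position relative to the stereocentre. The methyl group, the ring and the cyano group take no part in the bond changes, and the stereocentre is drawn with the same arrangement on both sides.

On the product side, B4 and N9 each bear two hydrogens and are free of formal charge in `[BH2:4][NH2:9]`. In the primary alcohol `C[C@H]([CH2:1][OH:3])c1cccc(C#N)c1`, C1 bears two hydrogens, the former H4 among them, and O3 bears the former H9.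

On geometries from B3LYP-D3(BJ)/def2-SVP throughout: electronic energies in the gas phase, with barriers from the complex of the two partners. A complex of the two molecules lies 12.3 kcal/mol below them at B3LYP-D3(BJ)/def2-SVP, and the saddle point 5.1 kcal/mol below them: counted from the separated molecules the barrier would be negative, so the barriers here count from the complex. Keep basis-set superposition in mind: with a double-zeta basis, partners that sit close use each other's basis functions, so the complex and the saddle point both come out a few kcal/mol too low relative to the separated molecules. +4.0 kcal/mol: by so much this step's barrier moves from B3LYP-D3(BJ)/def2-SVP, 7.2 kcal/mol, to ωB97M-V/def2-TZVP, 11.2 kcal/mol. In its class, 155 steps computed alike, the same change comes to +3.4 kcal/mol in the median and to between +2.4 kcal/mol and +4.3 kcal/mol in eight of ten: this step lies inside that span. For a next step of this class computed alike: add the class's median to the barrier at B3LYP-D3(BJ)/def2-SVP and allow for 1.0 kcal/mol: in eight of ten or more of these steps the sum lay that near the barrier at ωB97M-V/def2-TZVP. For this step the sum is 10.6 kcal/mol and the barrier at ωB97M-V/def2-TZVP 11.2 kcal/mol: 0.6 kcal/mol apart, within the allowance; without the median added the miss is 4.0 kcal/mol; this step is one of the 155 steps counted.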